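`CC(=O)N(C)[CH2:7][CH2:3][O:9][CH:4]=[O:2]`

C7 bears H7, the amide nitrogen and C3, and that nitrogen also carries a methyl group and an acetyl group. C3 is a methylene carbon whose other heavy neighbour is O9. O9 is the single-bonded oxygen of a formate group, joined to the formyl carbon C4, and C4 is doubly bonded to O2. The chain from C7 runs through C3, O9 and C4 to O2.

The step as drawn is `CC(=O)N(C)[CH2:7][CH2:3][O:9][CH:4]=[O:2]>>CC(=O)N(C)[CH:7]=[CH2:3].[O:9]=[CH:4][OH:2]`. As drawn, from left to right, this step is an ester pyrolysis (syn elimination of an acid from a carboxylic or carbonic ester).

What must change? Comparing the two sides of the drawing, H7-O2 forms, and H7-C7 and C3-O9 break. C7-C3 rises to a double bond, O9-C4 rises to a double bond, and C4-O2 drops to a single bond. H7, C7, C3, O9, C4 and O2 are the reacting atoms, and at the transition state they form a ring of six atoms.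

What should the structures lead one to expect? The forecaster reasoned that the barrier would stem from breaking a carbon-hydrogen bond and a carbon-oxygen bond in one motion. It thought that the double bond growing between C7 and C3 would be conjugated with the amide nitrogen and would trim that barrier. The forecaster judged the carbon-oxygen bond to be the weaker partner. It reasoned that C3-O9 would stretch ahead of the transfer of H7 to O2. The forecaster concluded that the transition state would be central and that the path would run in one stage.

Now the path itself. Barriers are counted from the minimum at the reactant end of the path; unless something else is named they are given in electronic energy, in the gas phase, at B3LYP-D3(BJ)/def2-SVP. The bond orders are of Wiberg's kind, in the IAO basis. The bonds to watch along the climb are H7-O2, H7-C7 and C3-O9. 3% into the stretch of the path in which the bonds change, the electronic energy at B3LYP-D3(BJ)/def2-SVP in the gas phase stands at 17.8 kcal/mol above the minimum at the reactant end of the path; H7-O2 is 1.89 Å long (bond order 0.03), H7-C7 is 1.09 Å long (0.89), C3-O9 is 1.61 Å long (0.84).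

Where does the transition state lie? The transition state lies at 64% of the stretch of the path in which the bonds change. The same three labels, H7-O2, H7-C7 and C3-O9, are the ones to read at that saddle point. 64% into the stretch of the path in which the bonds change, the electronic energy at B3LYP-D3(BJ)/def2-SVP in the gas phase stands at 52.0 kcal/mol above the minimum at the reactant end of the path; H7-O2 is 1.32 Å long (bond order 0.36), H7-C7 is 1.32 Å long (0.46), C3-O9 is 2.04 Å long (0.35).

How high is that saddle point? The calculation gives a barrier of 56.5 kcal/mol in electronic energy above the minimum at the reactant end of the path at ωB97M-V/def2-TZVP//B3LYP-D3(BJ)/def2-SVP in the gas phase. Beside it stands a barrier of 52.0 kcal/mol in electronic energy above the minimum at the reactant end of the path at B3LYP-D3(BJ)/def2-SVP in the gas phase. The blind forecast of 40.0 kcal/mol for the barrier in electronic energy above the minimum at the reactant end of the path at B3LYP-D3(BJ)/def2-SVP in the gas phase was 12.0 kcal/mol too low.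

Next, the place of the saddle point among the bond changes. The blind forecast that the transition state would be central holds: judged by how far the bond changes have come at the transition state, 53% on average (under 40% early, over 60% late), the transition state is central; the per cent of the stretch says where it lies on the way, which is another measure.

Do the bonds change together or one after the other? C3-O9 is half changed at 58% of the stretch of the path in which the bonds change; H7-C7 is half changed at 63% of that stretch; H7-O2 is half changed at 65% of that stretch. The blind forecast that C3-O9 would change before H7-C7 along the path stays open: the calculation does not settle it.

That leaves the form of the path as a whole. The forecast that the path would run in one stage holds: the path runs in one stage.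

At 64% of the stretch of the path in which the bonds change the path is not yet at its end: the energy there lies 47.3 kcal/mol above the minimum at the product end of the path. Next comes a reaction energy of 4.7 kcal/mol in electronic energy between the minima at the two ends of the path at B3LYP-D3(BJ)/def2-SVP in the gas phase.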